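`c1c[c:7]([O-:3])c(NC2=CC([C@H]([C@@H](C2)C)C(=O)OC)=O)cc1.[CH3:8][Br:5]`

What do people mean by "the barrier" of this step, when several numbers get quoted for it?

Take two bonds, O3-C8 and C8-Br5, in the reaction as drawn: `c1c[c:7]([O-:3])c(NC2=CC([C@H]([C@@H](C2)C)C(=O)OC)=O)cc1.[CH3:8][Br:5]>>[c:7]1(ccccc1NC1=CC([C@H]([C@@H](C1)C)C(OC)=O)=O)[O:3][CH3:8].[Br-:5]`. O3-C8 forms and C8-Br5 breaks. In the substrate, O3 carries the negative charge and is bonded to C7 of the benzene ring, and in the bromomethane C8 holds three hydrogens and Br5. In the products, O3 is bonded to both C7 and C8, and Br5 stands alone with the negative charge. The drawing shows a halide displacement at carbon by an aryloxide.

Between these two sides lies a saddle point. How high is it? In which kind of energy, and counted from where?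

OrbMol v2 (a neural network potential) produced both energies and geometries. Throughout, counting starts at the separate molecules, with gas-phase electronic energy, except where stated. For this step the calculation returns a 4.9 kcal/mol barrier, in electronic energy, above the isolated molecules. One initial conformer stands behind the barrier.

Hold the saddle point fixed and change the kind of energy. The treatment of low modes after Grimme gives each vibration an entropy between that of a harmonic oscillator and that of a free rotor, closer to the rotor the softer the vibration, while zero-point energy and enthalpy stay harmonic. Now to the free energy. Free energy (low modes treated after Grimme, 298 K, 1 atm) in place of electronic energy raises the barrier measured from the isolated molecules by 11.7 kcal/mol. The step then has a 16.6 kcal/mol barrier, in free energy, above the isolated molecules.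

Next, hold the kind of energy fixed and ask about the zero. A second zero exists for two partners: the minimum that they form with each other. Back in electronic energy, the saddle point has a 13.3 kcal/mol barrier, in electronic energy, above the two partners' complex. From the complex of the two partners the electronic barrier is 8.4 kcal/mol higher than from the separate molecules. In free energy, the step has a 15.1 kcal/mol barrier, in free energy, above the two partners' complex. The potential imitates ωB97M-V in def2-TZVPD.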